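Both reactions start from the same diene, `[CH2:1]=[C:7](C)/[CH:4]=[CH:3]/C`. Its reacting atoms are C1, C7, C4 and C3, with one methyl group on C7 and another on C3. The partner differs in one group. In the methoxycarbonyl member the alkene is `[CH2:2]=[CH:6]C(=O)OC`, in the nitro member `[CH2:2]=[CH:6][N+](=O)[O-]`, and in each the group stands on C6, with C2 as the unsubstituted methylene end. The new bonds are C1-C2 and C3-C6. The changed group therefore sits directly on an atom of a forming bond. Both paths are endo, through a ring of six reacting atoms.

What should this swap do to the barrier? The forecaster reasoned that a nitro group would be a far stronger electron acceptor than an ester. It expected the nitro group to pull the empty orbital of the alkene closer to the orbitals of the diene. It expected the ester to do the same thing more gently. The forecaster concluded that the nitro member would have the lower barrier, and it guessed a figure for the gap.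

What follows is electronic energy at ωB97M-V/def2-TZVP on geometries from B3LYP-D3(BJ)/def2-SVP in the gas phase wherever nothing else is named, with each barrier counted from the separated molecules. On the direction of the effect, the blind forecast that the nitro member would have the lower barrier holds: the barrier in electronic energy above the separated molecules at ωB97M-V/def2-TZVP//B3LYP-D3(BJ)/def2-SVP in the gas phase for the nitro member, 12.7 kcal/mol, is lower than that for the methoxycarbonyl member, 15.5 kcal/mol. The blind forecast of 4.0 kcal/mol for the gap by which the nitro member would lie below the other, both barriers taken in electronic energy above the separated molecules at ωB97M-V/def2-TZVP//B3LYP-D3(BJ)/def2-SVP in the gas phase, came out 1.2 kcal/mol too large, which counts as a hit. The barrier in electronic energy above the separated molecules at ωB97M-V/def2-TZVP//B3LYP-D3(BJ)/def2-SVP in the gas phase of the nitro member lies 2.8 kcal/mol below that of the methoxycarbonyl member.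

What happens at the bond that starts from the changed carbon? The group stands on C6. The bond to ask about next is C3-C6. The charges are IAO charges and the bond orders are of Wiberg's kind, in the IAO basis, at B3LYP-D3(BJ)/def2-SVP. In the calculation, the share of its change in bond order that C3-C6 has made at the transition state of the nitro member, 17%, is smaller than that at the transition state of the methoxycarbonyl member, 23%. Within each member, at the transition state of the methoxycarbonyl member, C3-C6 is less advanced than C1-C2, and at the transition state of the nitro member, C3-C6 is less advanced than C1-C2. Along the whole path, the transition state is early in both members.

What does the atom bearing the group carry at that point? The charge on C6 at the transition state of the methoxycarbonyl member, -0.23 e, is more negative than that at the transition state of the nitro member, -0.14 e. The remaining reacting atoms and the other forming bond come next. The two members are about the same in the share of its change in bond order that C1-C2 has made, the charge on C1, the charge on C3 and the charge on C2, all at the transition state.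

Where does the step end? The new ring keeps one double bond, between C4 and C7, in `COC(=O)[C@@H]1CCC(C)=C[C@@H]1C` and in `CC1=C[C@H](C)[C@H]([N+](=O)[O-])CC1`. The reaction energy in electronic energy between the separate, relaxed molecules of the two sides at ωB97M-V/def2-TZVP//B3LYP-D3(BJ)/def2-SVP in the gas phase for the methoxycarbonyl member, -45.5 kcal/mol, is higher than that for the nitro member, -50.2 kcal/mol.

How do the barriers look at the level of the geometries themselves? There, the barrier in electronic energy above the separated molecules at B3LYP-D3(BJ)/def2-SVP in the gas phase for the nitro member, 4.0 kcal/mol, is lower than that for the methoxycarbonyl member, 7.6 kcal/mol.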